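You ask: how high is the barrier for this allylic sulfoxide step, and what does its transition state look like?

Here is the step as drawn: `CC/[CH:2]=[CH:1]/[CH2:6][S@@:9](C)=[O:7]>>CC[C@@H:2]([CH:1]=[CH2:6])[O:7][S:9]C`. The forecaster reasoned that the strong sulfur-oxygen bond of the sulfoxide would be traded for a weaker single bond. As drawn, from left to right, this step is a [2,3]-sigmatropic rearrangement of an allylic sulfoxide or selenoxide (the Mislow-Evans type).

Now let us go through the drawing slowly, atom by atom, the way you can do it yourself with a pencil. C6-S9 breaks and C2-O7 forms. C2-C1 drops to a single bond, and C1-C6 rises to a double bond. S9-O7 drops to a single bond as well. The oxygen, drawn double to sulfur on the left, is drawn with one single bond to sulfur and one single bond to C2 on the right. Sulfur keeps its methyl group, and C2 keeps its ethyl group. The new bond to oxygen therefore closes at the carbon that bears the ethyl group, and the alkene on the right is terminal. S9, C6, C1, C2 and O7 are the five atoms of the ring at the transition state.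

Back to the forecaster and its line of thought. The forecaster reasoned that the product would lose the stabilisation of a disubstituted alkene. It reasoned that the product side should then lie above the reactant side. The forecaster expected a barrier that heat could cross, in a step that would not be fast. It argued that an uphill step should have a transition state displaced toward the product. The forecaster expected the breaking C6-S9 bond to be already well stretched, and it expected the forming C2-O7 bond to be fairly short. The forecaster concluded that the structure would be past the midpoint and so late.

Now we can turn to the calculation. Unless something else is named, an energy here is an electronic energy at ωB97M-V/def2-TZVP on geometries from B3LYP-D3(BJ)/def2-SVP in the gas phase and a barrier is counted from the minimum at the reactant end of the path. For the two ends of the path, the calculation has a -0.3 kcal/mol reaction energy between the minima at the two ends of the path, in electronic energy at ωB97M-V/def2-TZVP//B3LYP-D3(BJ)/def2-SVP in the gas phase. Next comes the climb itself. With the saddle point and the minima on both sides kept as optimised at B3LYP-D3(BJ)/def2-SVP, the barrier in electronic energy above the minimum at the reactant end of the path in the gas phase comes to 11.4 kcal/mol at B3LYP-D3(BJ)/def2-SVP, 18.1 kcal/mol at B3LYP-D3(BJ)/def2-TZVP, 18.3 kcal/mol at M06-2X/6-311+G(d,p), 14.7 kcal/mol at PBE0-D3(BJ)/def2-SVP and 23.8 kcal/mol at ωB97M-V/def2-TZVP. The blind forecast of 24.0 kcal/mol for the barrier in electronic energy above the minimum at the reactant end of the path at ωB97M-V/def2-TZVP//B3LYP-D3(BJ)/def2-SVP in the gas phase came out 0.2 kcal/mol too high, which counts as a hit.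

Let us look at the geometry next, beginning with the breaking bond. The optimised structures take it from C6-S9 at 1.89 Å at the reactant end of the path to C6-S9 at 2.47 Å at the transition state. The forecast of 2.40 Å for C6-S9 came out 0.07 Å too short, which counts as a hit. The new bond comes next, with C2-O7 at 2.09 Å. The forecast of 2.02 Å for C2-O7 came out 0.07 Å too short, which counts as a hit. The same bond ends with C2-O7 at 1.44 Å at the product end of the path.

Lengths are one measure, and electrons give us another. Charges are IAO charges and bond orders are Wiberg bond orders in the IAO basis, at B3LYP-D3(BJ)/def2-SVP. How far have the two main bonds come? The calculation has C2-O7 with a bond order of 0.34 at the transition state and C6-S9 with a bond order of 0.36. The remaining bonds of the ring show C1-C6 with a bond order of 1.48, C2-C1 with a bond order of 1.44 and S9-O7 with a bond order of 1.16. On sulfur, the computed values are a charge of 1.02 e on S9 at the reactant end of the path and a charge of 0.67 e on S9 at the transition state. Oxygen has a charge of -0.87 e on O7 at the reactant end of the path and a charge of -0.71 e on O7 at the transition state.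

That leaves the look of the transition state. The path runs in one stage. C2-O7 stands at 34% of its change in bond order at the transition state, and C6-S9 stands at 56% of its change in bond order. C6-S9 is further along than C2-O7 at the transition state. On average the two forming and breaking bonds stand at 45% of their change in bond order at the transition state, and the calculation adds a synchronicity of 0.76 at the transition state. The blind forecast that the transition state would be late does not hold: the transition state is central. By experiment, the equilibrium between an allylic sulfoxide and its sulfenate usually lies on the side of the sulfoxide.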